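How high is the barrier for this azimine and this alkene, and how far along is the transition state?

Let us begin with what a forecaster had in hand: the structures, the bonds that change, the level, the medium and what was asked, and no number of the calculation. We will read the drawing the way it did, and only then open the results. The step is `C/[N:2]=[N+:7](\C)[N-:9]C(=O)C(F)(F)F.C[C:3](CC#N)=[CH2:5]>>C[N:2]1[N:7](C)[N:9](C(=O)C(F)(F)F)[CH2:5][C@:3]1(C)CC#N`. The step drawn here, read from left to right, is a 1,3-dipolar cycloaddition of an azimine to an alkene. Partner A is `C/[N:2]=[N+:7](\C)[N-:9]C(=O)C(F)(F)F`, which bears N2, N7 and N9, and partner B is `[CH2:5]=[C:3](C)CC#N`, which bears C3 and C5.

Look at the left side. In the dipole three nitrogens form a chain, N2, N7 and N9, with a positive formal charge on N7 and a negative one on N9. N2 carries a methyl group, N7 carries another, and N9 carries the trifluoroacetyl group. In the alkene, C3 carries a methyl group and a cyanomethyl group, while C5 is a bare methylene end. On the right side N2-C3 and N9-C5 are new bonds, and they close a five-membered ring of N2, N7, N9, C5 and C3. N2-N7 drops to a single bond, and C3-C5 drops to a single bond as well.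

Now follow the forecaster, one question at a time. The forecaster thought that the methyl and cyanomethyl groups on C3 would give the alkene a small push. It reasoned that the cyano group would be too remote to conjugate. It expected the acyl group to draw density from the anionic end of the dipole. The forecaster judged that the partners would be weakly polarized toward each other. It concluded that the barrier would rest on the intrinsic reactivity of the azimine.

For the lengths, the forecaster expected N9-C5 to be the shorter forming bond at the transition state, with C5 an unsubstituted terminal carbon. It expected N2-C3 to stay longer, with C3 becoming quaternary. The methyl on N2 should also get in the way of the two groups on C3. Both new bonds should still be long against their final single-bond lengths, and the pi systems should be only partly disrupted. From this the forecaster concluded that the transition state would be early.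

With that reasoning laid out, we can turn to the calculation. What follows is electronic energy at ωB97M-V/def2-TZVP on geometries from B3LYP-D3(BJ)/def2-SVP in the gas phase wherever nothing else is named, with each barrier counted from the separated molecules. The path has a single stage, and its transition state has a single imaginary frequency of 366i cm-1. The height of that transition state comes in two versions. One version is a barrier in electronic energy above the separated molecules at B3LYP-D3(BJ)/def2-SVP in the gas phase that comes to 2.4 kcal/mol. The other version is a barrier in electronic energy above the separated molecules at ωB97M-V/def2-TZVP//B3LYP-D3(BJ)/def2-SVP in the gas phase that comes to 11.0 kcal/mol. The blind forecast of 16.0 kcal/mol for the barrier in electronic energy above the separated molecules at ωB97M-V/def2-TZVP//B3LYP-D3(BJ)/def2-SVP in the gas phase lies 5.0 kcal/mol over the calculated value. The whole step comes with a -42.0 kcal/mol reaction energy in electronic energy between the separate, relaxed molecules of the two sides at ωB97M-V/def2-TZVP//B3LYP-D3(BJ)/def2-SVP in the gas phase.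

Next, take the partners at the transition state. Shaping them begins with 14.4 kcal/mol of electronic energy to distort partner A into its transition-state shape at B3LYP-D3(BJ)/def2-SVP in the gas phase. The bill for the other partner is 12.6 kcal/mol of electronic energy to distort partner B into its transition-state shape at B3LYP-D3(BJ)/def2-SVP in the gas phase. Facing those two stands an electronic interaction energy of -24.7 kcal/mol between the two distorted partners at the transition state at B3LYP-D3(BJ)/def2-SVP in the gas phase. Among the frontier orbitals, the gap from the HOMO of partner B to the LUMO of partner A at B3LYP-D3(BJ)/def2-SVP, 5.1 eV, is smaller than the gap from the HOMO of partner A to the LUMO of partner B at B3LYP-D3(BJ)/def2-SVP, 6.9 eV.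

What about the forming bonds themselves? The optimised structure has N2-C3 at 2.17 Å at the transition state. The forecast of 2.40 Å for N2-C3 is 0.23 Å longer than the calculated value. The second forming bond appears as N9-C5 at 2.04 Å. The forecast of 2.10 Å for N9-C5 is 0.06 Å longer than the calculated value and counts as a hit. Once the ring is closed, the path ends with N2-C3 at 1.47 Å at the product end of the path and N9-C5 at 1.46 Å.

That leaves the question of how far the bonds have come. By bond order is meant the Wiberg bond order in the IAO basis, by charge the IAO charge, at B3LYP-D3(BJ)/def2-SVP. Inside the reacting ring, the structure has N2-N7 with a bond order of 1.30 at the transition state, C3-C5 with a bond order of 1.43 and N7-N9 with a bond order of 1.19. For the new bonds, N2-C3 stands at 38% of its change in bond order, and N9-C5 stands at 42% of its change in bond order. At the transition state, N9-C5 and N2-C3 are about equally far along, with a synchronicity of 0.95 at the transition state. The two forming bonds have made 40% of their change in bond order on average at the transition state. The blind forecast that the transition state would be early does not hold: the transition state is central.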